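Drawn structures, for my own reference: `CCCc1ccc[c:3]([O:2][C:9](SC)=[S:8])c1>>CCCc1ccc[c:3]([S:8][C:9](SC)=[O:2])c1`. On the left, the ring carbon C3 carries O2, and O2 is joined to C9. C9 holds S8 through a double bond and also bears a methylthio group. The two ring neighbours of C3 carry only hydrogen, and the propyl group stands meta to C3, on a ring carbon outside the reacting atoms. On the right, C3 carries S8, while C9 keeps the methylthio group and holds O2 through a double bond.

The step drawn here, read from left to right, is a 1,3 shift of an aryl group from oxygen to sulfur in O-aryl thiono compounds.

At C3, the carbon-sulfur bond C3-S8 forms and the carbon-oxygen bond C3-O2 breaks. On the drawing, O2-C9 rises to a double bond and C9-S8 drops to a single bond. Open questions: how many stages does the path have, how long are the two bonds at C3 at the saddle point, how far has each come, and where does that point lie between the two ends? Then, how high is the barrier, and where does the step end?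

The path has a single stage. The saddle point has 2.33 Å for C3-S8 and 1.88 Å for C3-O2 at the transition state. For scale, the path has C3-O2 measuring 1.40 Å at the reactant end of the path and C3-S8 measuring 1.79 Å at the product end of the path.

Now for progress. The bond orders are of Wiberg's kind, in the IAO basis and the charges are IAO charges, at B3LYP-D3(BJ)/def2-SVP. C3-S8 stands at 50% of its change in bond order at the transition state, and C3-O2 stands at 56% of its change in bond order. The two forming and breaking bonds have made 53% of their change in bond order on average. The transition state is central. Around C9, the saddle point has an O2-C9 bond order of 1.43 at the transition state and a C9-S8 bond order of 1.32.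

What happens to the charge on the two atoms trading places at C3? The path opens with O2 with a charge of -0.29 e at the reactant end of the path and S8 with a charge of -0.16 e. The transition state carries O2 with a charge of -0.38 e at the transition state and S8 with a charge of -0.06 e.

Next, the height. Unless something else is named, barriers are counted from the reactant at its lowest located minimum and given in electronic energy, in the gas phase, at ωB97X-D/def2-TZVP//B3LYP-D3(BJ)/def2-SVP. The calculation gives a barrier that comes to 42.9 kcal/mol above the reactant at its lowest located minimum, in electronic energy at ωB97X-D/def2-TZVP//B3LYP-D3(BJ)/def2-SVP in the gas phase. Does a continuum medium change that height? The barrier, counted from the reactant at its lowest located minimum, moves by 0.6 kcal/mol on the way from the gas phase into the SMD (solvation model based on density) continuum model of acetonitrile, at B3LYP-D3(BJ)/def2-SVP, in electronic energy: the two values count as about the same.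

Where does the step end? The computed end point is a reaction energy of -14.8 kcal/mol between the reactant and the product, each at its lowest located minimum, in electronic energy at ωB97X-D/def2-TZVP//B3LYP-D3(BJ)/def2-SVP in the gas phase.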